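Start with what hangs on each reacting atom. The azimine `C/[N:5]=[N+:3](\C)[N-:7]c1ccccc1F` is a chain of three nitrogens: N5, N3 and N7. N5, at one end, carries a methyl group and is drawn double-bonded to N3. N3, in the middle, carries a second methyl group and the formal plus charge. N7, at the other end, carries the formal minus charge and a phenyl ring with a fluorine on the carbon next to the point of attachment. The alkyne `[CH:9]#[C:8]Cl` has two carbons: C8 carries the chlorine and C9 carries a hydrogen.

Drawn in full, the step is `C/[N:5]=[N+:3](\C)[N-:7]c1ccccc1F.Cl[C:8]#[CH:9]>>C[N:5]1[N:3](C)[N:7](c2ccccc2F)[CH:9]=[C:8]1Cl`. As drawn, from left to right, this step is a 1,3-dipolar cycloaddition of an azimine to an alkyne.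

Two bonds form, N5-C8 and N7-C9, and they tie the two molecules into a ring of five atoms: N5, N3, N7, C9 and C8. In that ring the chlorine-bearing C8 sits next to N5 with its methyl group, and C9 sits next to N7 with its fluorinated ring. N5-N3 drops to a single bond. N3-N7 is drawn single on both sides. C8-C9 is drawn triple on the left and double on the right. The formal charges are gone from the drawing on the right, where each of the three nitrogens has three single bonds and keeps the group it started with. Nothing on the fluorinated ring or on the two methyl groups is drawn as changing.

The drawing gives connections only; distances and energies have to come from the calculation. By bond order is meant the Wiberg bond order in the IAO basis, by charge the IAO charge. Unless something else is named, an energy here is an electronic energy at B3LYP-D3(BJ)/def2-SVP in the gas phase, and a barrier is counted from the complex of the two partners. The path runs in one stage.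

Where on the path does the transition state lie? The transition state comes at 43% of the stretch of the path in which the bonds change, and judged by how far the bond changes have come, the transition state is early. How high is that transition state? The calculation gives a barrier in electronic energy above the complex of the two partners at B3LYP-D3(BJ)/def2-SVP in the gas phase that comes to 14.5 kcal/mol, alongside a barrier in electronic energy above the complex of the two partners at ωB97M-V/def2-TZVP//B3LYP-D3(BJ)/def2-SVP in the gas phase that comes to 17.7 kcal/mol.

How long are N5-C8 and N7-C9 around the middle of the stretch? 49% into the stretch of the path in which the bonds change, the electronic energy at B3LYP-D3(BJ)/def2-SVP in the gas phase stands at 14.0 kcal/mol above the complex of the two partners; N5-C8 is 2.06 Å long (bond order 0.41), N7-C9 is 2.12 Å long (0.39).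

Now N5-C8 and N7-C9 once more. 100% into that stretch the energy stands at -32.5 kcal/mol; N5-C8 is 1.45 Å long (bond order 1.05), N7-C9 is 1.58 Å long (0.96). At 100% of that stretch the path is not yet at its end: the energy there lies 23.9 kcal/mol above the minimum at the product end of the path. The calculation gives a reaction energy of -56.4 kcal/mol in electronic energy between the minima at the two ends of the path at B3LYP-D3(BJ)/def2-SVP in the gas phase.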